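What is the barrier of the step `O=c1o[cH:4][cH:8][cH:5][cH:6]1.O=C[C:2](Br)=[CH2:1]>>O=C[C@@:2]1(Br)[C@@H:4]2OC(=O)[C@@H:6]([CH:5]=[CH:8]2)[CH2:1]1`, and how many numbers can one saddle point carry?

Two bonds have to be made, C6-C1 and C4-C2, and none has to be broken. C1-C2 drops to a single bond, C6-C5 and C8-C4 each drop to a single bond, and C5-C8 rises to a double bond. In `O=c1[cH:6][cH:5][cH:8][cH:4]o1`, C4 is the ring carbon bonded to the ring oxygen, and C6 is the ring carbon bonded to the ring carbonyl carbon. In `[CH2:1]=[C:2](Br)C=O`, C1 is the methylene end, and C2 bears the bromine and the formyl group. The ring oxygen and the ring carbonyl group stay in `O=C[C@:2]1(Br)[CH2:1][C@@H:6]2[CH:5]=[CH:8][C@H:4]1OC2=O` as a bridge between C4 and C6.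

The step drawn here, read from left to right, is a Diels-Alder reaction of a 2-pyrone with an alkene.

The saddle point between these ends has the s-cis shape: the oxygen of the carbonyl group on C2 stands on the same side of its bond to C2 as the double bond C1-C2. How high does it lie? Does the answer stay one number across levels of theory? What does a continuum solvent do to it? And where does the step lead?

Energies are given in electronic energy at ωB97M-V/def2-TZVP//B3LYP-D3(BJ)/def2-SVP in the gas phase and a barrier is counted from the separated molecules, unless something else is named. For this saddle point the calculation gives a barrier of 17.9 kcal/mol in electronic energy above the separated molecules at ωB97M-V/def2-TZVP//B3LYP-D3(BJ)/def2-SVP in the gas phase.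

Next the structures stay put while the method varies: one set of structures, the saddle point and the minima on both sides as optimised at B3LYP-D3(BJ)/def2-SVP, gives a barrier in electronic energy above the separated molecules in the gas phase of 11.9 kcal/mol at B3LYP-D3(BJ)/def2-SVP, 22.9 kcal/mol at B3LYP/6-31G(d), 16.5 kcal/mol at B3LYP-D3(BJ)/def2-TZVP, 12.6 kcal/mol at PBE0-D3(BJ)/def2-TZVP and 17.9 kcal/mol at ωB97M-V/def2-TZVP. Take the three shifts in turn. To begin with, with B3LYP-D3(BJ)/def2-SVP as the reference, B3LYP/6-31G(d)//B3LYP-D3(BJ)/def2-SVP gives a barrier, counted from the separated molecules, that is 11.0 kcal/mol higher, in electronic energy in the gas phase. Next, with B3LYP-D3(BJ)/def2-SVP as the reference, B3LYP-D3(BJ)/def2-TZVP//B3LYP-D3(BJ)/def2-SVP gives a barrier, counted from the separated molecules, that is 4.6 kcal/mol higher, in electronic energy in the gas phase. Lastly, with B3LYP-D3(BJ)/def2-SVP as the reference, PBE0-D3(BJ)/def2-TZVP//B3LYP-D3(BJ)/def2-SVP moves the barrier, counted from the separated molecules, by no more than 0.7 kcal/mol, in electronic energy in the gas phase: the two values count as about the same.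

The question of the continuum solvent remains, and three models answer it. In one continuum, the barrier, counted from the separated molecules, rises by 2.2 kcal/mol on the way from the gas phase into a conductor-like polarizable continuum model of acetonitrile, at B3LYP-D3(BJ)/def2-SVP, in electronic energy. With a second model of that solvent, the barrier, counted from the separated molecules, rises by 1.3 kcal/mol on the way from the gas phase into the SMD (solvation model based on density) continuum model of acetonitrile, at B3LYP-D3(BJ)/def2-SVP, in electronic energy. In a third continuum, of another solvent, the barrier, counted from the separated molecules, moves by 0.8 kcal/mol on the way from the gas phase into the SMD (solvation model based on density) continuum model of toluene, at B3LYP-D3(BJ)/def2-SVP, in electronic energy: the two values count as about the same.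

Where the step leads comes last. The path ends with a reaction energy that comes to -22.9 kcal/mol in electronic energy between the minima at the two ends of the path at ωB97M-V/def2-TZVP//B3LYP-D3(BJ)/def2-SVP in the gas phase. The same path shows a reaction energy that comes to -16.2 kcal/mol in electronic energy between the minima at the two ends of the path at B3LYP-D3(BJ)/def2-SVP in the gas phase.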